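Which groups sit on the reacting atoms of `C/[C:4](=C/N)[C:6](C)(N)[C-:8]=[NH2+:3]>>C[C:4](=C/N)/[C:8]([NH2:3])=[C:6](\C)N`? C6 carries a methyl group and an amino group, and its two remaining bonds run to C4 and C8. C4 carries a methyl group and stands doubly bonded to a carbon that bears an amino group. C8 is bonded to C6 and N3 alone, and N3 bears two hydrogens. A carbon-carbon bond forms, a carbon-carbon bond breaks, a carbon-carbon single bond becomes a double bond and a carbon-nitrogen double bond becomes a single bond: this pattern the step shares with the other members of its class, steps that start from one molecule, all from a public data set, all recomputed at one level. In the steps of one class the same bonds change and the same ones share an atom; the members have at most 9 non-hydrogen atoms.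

What kind of molecule is the reactant? It is neutral overall, with two formal charges on neighbouring atoms: the negative one on C8 and the positive one on N3, joined by their double bond.

Which atom changes its partner? C4 does. C6-C4 breaks and C8-C4 forms, so the alkenyl unit, with its methyl group and its amino end, is bonded to C8 in the product. In the same step C8-N3 drops to a single bond and C8-C6 rises to a double bond.

What do the reacting atoms form at the saddle point? Three of the four labelled atoms, C4, C6 and C8, form a ring there, and N3 lies outside it.

What is new in the product? C8 now bears C4, an amino group at N3 and a double bond to C6. C6 has become an alkene carbon, the formal charges are gone, and the new C8-C4 bond links two carbon-carbon double bonds.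

In this class one molecule passes through the saddle point; level, geometries and harmonic frequencies: B3LYP-D3(BJ)/def2-SVP; an ideal gas, 298.15 K, 1 atm; barriers count from the minimum at the reactant end of the path. From electronic to Gibbs free energy a barrier adds three changes: zero-point energy, thermal enthalpy, and entropy times minus the temperature. A correction of -1.5 kcal/mol leads from this step's barrier of 21.5 kcal/mol in electronic energy to 20.0 kcal/mol in free energy. Four in five of 114 counted steps of the class show a correction from -2.2 kcal/mol to -0.5 kcal/mol, median -1.3 kcal/mol; this step's correction lies inside that range. An estimate for a further step of the class: its electronic barrier with 1.3 kcal/mol taken off, give or take 0.9 kcal/mol; at least four counted steps in five bear that out. Here: 21.5 kcal/mol less 1.3 kcal/mol leaves 20.2 kcal/mol, against 20.0 kcal/mol computed: 0.2 kcal/mol apart, inside the margin.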